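What sits on the atoms that react in `CC[C:2](=O)[O:3]/[C:8](C)=[N:7]/c1ccccc1F>>CC[C:2](=O)[N:7](c1ccccc1F)[C:8](C)=[O:3]`? C2 is a carbonyl carbon that carries an ethyl group, and its remaining bond goes to O3. O3 links it to C8, which carries a methyl group and a double bond to N7. N7 in turn bears a phenyl ring with a fluorine on the carbon next to the point of attachment.

On the right-hand side the same atoms are joined differently. N7 now holds C2, C8 and the ring, and O3 is a carbonyl oxygen on C8. So N7-C2 forms and O3-C2 breaks; C8-O3 rises to a double bond and C8-N7 drops to a single bond. The step drawn here, read from left to right, is a Mumm rearrangement.

A barrier for this change needs a saddle point, and a sceptic asks first where that structure came from. The saddle point and the minima on both sides were optimised at B3LYP-D3(BJ)/def2-SVP in gas phase; every other level here is a single point on those structures. Two questions stay open. How much does the barrier depend on the level at which the energy is taken? And what value does each level give? One convention comes before any number: unless something else is named, an energy here is an electronic energy at B3LYP-D3(BJ)/def2-SVP in the gas phase and a barrier is counted from the reactant at its lowest located minimum.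

Start with the dispersion term. What does that term contribute to the barrier? At B3LYP-D3(BJ)/def2-SVP, in electronic energy, the D3(BJ) dispersion term moves the barrier, counted from the reactant at its lowest located minimum, by 0.8 kcal/mol: the two values count as about the same.

Next comes M06-2X/6-311+G(d,p), which differs from the geometry's own level in both functional and basis set, so a sceptic keeps both changes in mind. What does this single point do to the barrier? Going from B3LYP-D3(BJ)/def2-SVP to M06-2X/6-311+G(d,p)//B3LYP-D3(BJ)/def2-SVP, in electronic energy in the gas phase, raises the barrier, counted from the reactant at its lowest located minimum, by 3.9 kcal/mol.

There remains one more single point, again different in both functional and basis set. What does the step to it do? Going from B3LYP-D3(BJ)/def2-SVP to ωB97M-V/def2-TZVP//B3LYP-D3(BJ)/def2-SVP, in electronic energy in the gas phase, raises the barrier, counted from the reactant at its lowest located minimum, by 2.0 kcal/mol.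

A shift leaves the height of the barrier itself open. So what are the values? Level after level on the same structures (the saddle point and the minima on both sides, from B3LYP-D3(BJ)/def2-SVP), the barrier in electronic energy above the reactant at its lowest located minimum in the gas phase reads 16.2 kcal/mol at B3LYP-D3(BJ)/def2-SVP, 17.0 kcal/mol at B3LYP/def2-SVP, 20.1 kcal/mol at M06-2X/6-311+G(d,p) and 18.2 kcal/mol at ωB97M-V/def2-TZVP.

One question is left: what separates the two ends of the step? The calculation puts them at a reaction energy of -14.5 kcal/mol in electronic energy between the reactant and the product, each at its lowest located minimum at B3LYP-D3(BJ)/def2-SVP in the gas phase. Without the dispersion term the same pair of minima shows a reaction energy of -13.0 kcal/mol in electronic energy between the reactant and the product, each at its lowest located minimum at B3LYP/def2-SVP//B3LYP-D3(BJ)/def2-SVP in the gas phase. The next single point on them brings a reaction energy of -13.2 kcal/mol in electronic energy between the reactant and the product, each at its lowest located minimum at M06-2X/6-311+G(d,p)//B3LYP-D3(BJ)/def2-SVP in the gas phase. The remaining one assigns them a reaction energy of -13.1 kcal/mol in electronic energy between the reactant and the product, each at its lowest located minimum at ωB97M-V/def2-TZVP//B3LYP-D3(BJ)/def2-SVP in the gas phase.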